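`COC(OC)[C:4](=[O:7])[CH:1]=[C:8]=[O:2].C[C:6]#[CH:5]>>COC(OC)[c:4]1[o:7][cH:5][c:6](C)[c:8](=[O:2])[cH:1]1`

`c1cc([C:4]([CH:1]=[C:8]=[O:2])=[O:7])ccn1.C[C:6]#[CH:5]>>C[c:6]1[c:8](=[O:2])[cH:1][c:4](-c2ccncc2)[o:7][cH:5]1`

The two reactions drawn here belong to one class: read from left to right, each is a [4+2] cycloaddition of an alpha-oxoketene with an alkyne to a 4H-pyran-4-one.

What stays the same in both reactions is the alkyne, propyne, with a terminal C5 that carries hydrogen and an inner C6 that carries the methyl group. Also common to both is the reacting chain of the other molecule: the ketone carbon C4, double-bonded to O7, is joined through C1, which carries hydrogen, to the ketene carbon C8, double-bonded to O2. In the dimethoxymethyl member and the 4-pyridyl member alike, two bonds form: O7-C5 and C8-C6. No bond is drawn as breaking. In the same step, C4-O7 drops to a single bond, C1-C8 drops to a single bond, C4-C1 rises to a double bond, and the C5-C6 triple bond becomes a double bond. The one group that is changed stands on C4. In the dimethoxymethyl member it is a carbon carrying two methoxy groups and a hydrogen; in the 4-pyridyl member it is a pyridine ring, joined to C4 through the ring carbon opposite its nitrogen. C4 forms no new bond, but it is bonded directly to O7, which forms one. The products are pyranones, each with a six-membered ring of one oxygen and five carbons, with O2 on C8 and the methyl group on C6.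

The kind of energy and the level stay the same throughout: electronic energy, at B3LYP-D3(BJ)/def2-SVP; at 1.0 kcal/mol or less a gap counts as too close to call; one set of geometries, from the gas phase, serves both media; for either member a barrier is the height above the separated molecules.

In the gas phase the barrier is 18.6 kcal/mol for the dimethoxymethyl member and 16.0 kcal/mol for the 4-pyridyl member, a gap of 2.6 kcal/mol with the 4-pyridyl member as the lower.

In a conductor-like polarizable continuum model of acetonitrile the calculation gives 21.2 kcal/mol for the dimethoxymethyl member and 19.3 kcal/mol for the 4-pyridyl member; the 4-pyridyl member's is the lower by 1.9 kcal/mol.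

The barriers move by +2.6 kcal/mol for the dimethoxymethyl member and by +3.3 kcal/mol for the 4-pyridyl member between the gas phase and the conductor-like model of acetonitrile; the gap between the two, counted as the 4-pyridyl member's barrier less the dimethoxymethyl member's, changes from -2.6 kcal/mol to -1.9 kcal/mol, by 0.7 kcal/mol.

Taking the counted pairs of the class together, 299 pairs of 216 reactions, a gap moves by 0.4 kcal/mol in the median where a barrier moves by 2.6 kcal/mol (sizes alone), and by 0.7 kcal/mol or less in eight pairs of ten; the order that is called in the gas phase, in 196 pairs, stands in the conductor-like model of acetonitrile in 170, is turned round in 2 and is too close to call in 24; the count takes in this pair too.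

Turning to a further pair of the class, the gap in the gas phase stands for the gap in the conductor-like model of acetonitrile, give or take 0.7 kcal/mol in eight cases of ten; a barrier by itself moves by 2.6 kcal/mol in the median, at least twice as far as a gap (0.4 kcal/mol); none of these numbers says how accurate the continuum model is.

For this pair the gap's move is 0.7 kcal/mol: within the 0.7 kcal/mol that covers eight cases of ten; and the order stands: the lower barrier is the 4-pyridyl member's in the gas phase and in the conductor-like model of acetonitrile.

How often such an estimate holds was counted on some computed cases of the class; for further cases it may hold less often.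

Outside that comparison, on the same geometries, the more reliable ωB97M-V/def2-TZVP gives gas-phase barriers of 25.5 kcal/mol for the dimethoxymethyl member and 24.2 kcal/mol for the 4-pyridyl member. In acetonitrile, by the same solvent shifts as above, they become 28.1 kcal/mol for the dimethoxymethyl member and 27.5 kcal/mol for the 4-pyridyl member, so there the two barriers are too close to rank.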